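The groups at the reacting atoms can be read straight from the drawing: `[CH:7]#[N+:6][NH-:5].C1CC([CH:1]=[CH2:2])C1>>C1CC([C@@H:1]2[NH:5][N:6]=[CH:7][CH2:2]2)C1`. As drawn, from left to right, this step is a 1,3-dipolar cycloaddition of a nitrile imine to an alkene. The nitrile imine `[CH:7]#[N+:6][NH-:5]` is a chain of three heavy atoms and carries no substituent beyond hydrogen. C7, at its carbon end, bears one hydrogen and is drawn with a triple bond to N6. N6 carries the formal positive charge and no hydrogen. N5, at the other end, carries the formal negative charge and one hydrogen. The alkene `[CH2:2]=[CH:1]C1CCC1` is a vinyl group on a cyclobutane ring. C2 is its methylene end, with two hydrogens. C1 bears one hydrogen and the ring of four carbons, and none of that ring's bonds changes in the step. Each partner thus has two distinct ends, and the drawing pairs them in one way: C7 with C2, and N5 with C1. Two bonds form, C7-C2 and N5-C1. C2-C1 drops to a single bond. C7-N6 is drawn triple in the reactant and double in the product. At the saddle point the reacting atoms form a ring of five atoms. New in the product is a five-membered ring of three carbons and two nitrogens, with the formal charges gone. In that ring C1 is a stereocentre, drawn in one configuration, and it bears the cyclobutane ring as its substituent. Geometries from B3LYP-D3(BJ)/def2-SVP; on them electronic energies in the gas phase, barriers from the separated molecules. This step's barrier is 9.3 kcal/mol at B3LYP/def2-SVP and 3.6 kcal/mol at B3LYP-D3(BJ)/def2-SVP: it moves by -5.7 kcal/mol. Of its class 173 steps are computed alike: for them that move has a median of -6.6 kcal/mol, and eight of ten lie between -7.9 kcal/mol and -5.7 kcal/mol: this step lies at the upper edge of that span. Add the class's median to a barrier at B3LYP/def2-SVP: in eight of ten or more of these steps the sum lay within 1.3 kcal/mol of the barrier at B3LYP-D3(BJ)/def2-SVP; on a next step of the class allow for as much. Held against this step: the sum, 2.7 kcal/mol, lies 0.9 kcal/mol from the barrier at B3LYP-D3(BJ)/def2-SVP, 3.6 kcal/mol: inside the allowance.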